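How far along its path does the saddle point of `C[C:1]1(C)[C:9](=O)[CH:8]=[C:3]1C(F)F>>C[C:1](C)=[C:3](C(F)F)[CH:8]=[C:9]=O` lie, and does this step go with its class?

Take the bonds that have to change, named by their atoms: C9-C1 breaks, C9-C8 rises to a double bond, C3-C1 rises to a double bond, and C8-C3 drops to a single bond. The step drawn here, read from left to right, is an electrocyclic ring opening of a cyclobutenone to a vinylketene.

Now read the left-hand structure slowly, atom by atom. The ring of the drawn reactant holds four atoms: C1, C9, C8 and C3, in that order, with C3 joined back to C1. C1 is the saturated ring carbon. It bears two methyl groups, and its ring neighbours are C9 and C3. C9 is the carbonyl carbon, doubly bonded to its oxygen and singly bonded to C1 and C8. C8 bears one hydrogen and is joined to C3 by the ring's double bond. C3 bears the difluoromethyl group.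

Then go to the right-hand structure. The ring is gone there. C9-C1 is the one bond that breaks, and no bond forms between atoms that stood apart. What remains is an open chain that runs from C1 through C3 and C8 to C9. C1 still bears both methyl groups and is now doubly bonded to C3. C3 still bears the difluoromethyl group and is singly bonded to C8. C8 still bears its hydrogen and is doubly bonded to C9. C9 keeps its oxygen and now carries two double bonds, one to C8 and one to that oxygen.

Look once more at what stands around the breaking bond. One of its ends, C9, is the carbonyl carbon. The other end, C1, is the carbon with the two methyl groups. The neighbour of C1 in the ring is C3, which bears the difluoromethyl group, and the neighbour of C9 is C8, which bears a hydrogen.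

At B3LYP-D3(BJ)/def2-SVP in the gas phase: electronic energies, counted from the minimum at the reactant end of the path; a bond's progress is the share made of its change in Wiberg bond order between the path's two ends. The step has a barrier of 28.3 kcal/mol and a reaction energy of -2.1 kcal/mol. The saddle point in numbers: C9-C1 2.10 Å (bond order 0.41). 58%: so far the breaking bond has come at the saddle point; over 632 steps of the class, computed alike, the median is 59%, and the middle eight tenths run from 56% to 63%: this step lies inside that span. These steps split at their median reaction energy, -1.5 kcal/mol: the half with the lower reaction energies has its saddle points at a median of 58%, the other half at 60%: in this class the bonds have come less far at the saddle points of the steps with the lower reaction energies; this step is of the half with the lower reaction energies. Three classes computed alike, in the order of their median reaction energies, each with that median and with the median of how far the bonds have come at its saddle points: 57 steps of the kind a 1,3-dipolar cycloaddition of an azomethine imine to an alkyne: -58.7 kcal/mol, 24%; 66 steps of the kind a transfer of two hydrogens from formic acid to a carbonyl group, drawn as one step: -17.7 kcal/mol, 42%; this step's own class, 632 steps: -1.5 kcal/mol, 59%. Eight of ten or more of the steps of this step's class keep within 4 points of its median; allow for as much on a next step of the class; less far the lower that next step's reaction energy.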